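Here is the step on the board: `CCC[C:6]#[N+:4][S-:5].C[C:1](C)=[CH2:2]>>CCC[C:6]1=[N:4][S:5][CH2:2][C:1]1(C)C`. We start with what sits on the reacting atoms. C6 carries a propyl chain and is joined to N4, and N4 is joined to S5. The drawing puts a positive formal charge on N4 and a negative one on S5. On the other molecule, C1 carries two methyl groups, and C2 is a methylene end.

Now we read across the arrow. Two bonds form, C6-C1 and S5-C2. C1-C2 drops to a single bond, and C6-N4 is drawn triple on the left and double on the right. The product holds a ring of five atoms: C6, N4, S5, C2 and C1. The step drawn here, read from left to right, is a 1,3-dipolar cycloaddition of a nitrile sulfide to an alkene.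

What stands open? How high is the saddle point between the two sides, and what energy separates those sides? And what does each further level make of these numbers?

The saddle point and the minima on both sides were optimised at one level, B3LYP-D3(BJ)/def2-SVP, and every other level here is a single point on those structures. For what comes, the level is B3LYP-D3(BJ)/def2-SVP in the gas phase and the energies are given in electronic energy, unless something else is named; a barrier is counted from the separated molecules.

We begin with the geometry's own level. The climb from the two molecules to the saddle point comes out as an 8.7 kcal/mol barrier in electronic energy above the separated molecules at B3LYP-D3(BJ)/def2-SVP in the gas phase. Across the whole step, the calculation gives a -41.4 kcal/mol reaction energy in electronic energy between the separate, relaxed molecules of the two sides at B3LYP-D3(BJ)/def2-SVP in the gas phase.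

Next we take the level that keeps the basis set and changes the functional. Here the climb comes out as a 12.5 kcal/mol barrier in electronic energy above the separated molecules at ωB97X-D/def2-SVP//B3LYP-D3(BJ)/def2-SVP in the gas phase. The whole step stands at a -48.3 kcal/mol reaction energy in electronic energy between the separate, relaxed molecules of the two sides at ωB97X-D/def2-SVP//B3LYP-D3(BJ)/def2-SVP in the gas phase. Going from B3LYP-D3(BJ)/def2-SVP to ωB97X-D/def2-SVP//B3LYP-D3(BJ)/def2-SVP, in electronic energy in the gas phase, raises the barrier, counted from the separated molecules, by 3.8 kcal/mol.

Then we keep that functional and change the basis set. What does the saddle point cost now? The climb comes out as a 14.1 kcal/mol barrier in electronic energy above the separated molecules at ωB97X-D/6-311+G(d,p)//B3LYP-D3(BJ)/def2-SVP in the gas phase. For the whole step we write down a -46.2 kcal/mol reaction energy in electronic energy between the separate, relaxed molecules of the two sides at ωB97X-D/6-311+G(d,p)//B3LYP-D3(BJ)/def2-SVP in the gas phase. Going from B3LYP-D3(BJ)/def2-SVP to ωB97X-D/6-311+G(d,p)//B3LYP-D3(BJ)/def2-SVP, in electronic energy in the gas phase, raises the barrier, counted from the separated molecules, by 5.4 kcal/mol.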